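Here is the reaction as drawn: `C1(=O)c2ccccc2C(N1/N=N/c1c2n(n[c:9]1[O-:8])c(SC)c(C#N)c(N)n2)=O.C=C[CH2:5][Br:3]>>c12c([c:9](nn1c(SC)c(C#N)c(N)n2)[O:8][CH2:5]C=C)/N=N/N1C(=O)c2ccccc2C1=O.[Br-:3]`. O8 carries the formal negative charge of the substrate and sits on C9, a ring carbon. One neighbour of C9 is a ring nitrogen. The other is a ring carbon bearing a chain of three nitrogen atoms, the last of them held between two carbonyl groups. A methylthio group, a cyano group and an amino group stand on the six-membered ring of the substrate. In the allyl bromide, C5 is a methylene carbon bonded to Br3 and to a vinyl group, and the molecule bears no formal charge.

Which bonds have to change? O8-C5 forms and C5-Br3 breaks, and Br3 leaves as bromide. The double bond of the vinyl group is drawn the same on both sides. In the product, O8 is bonded to both C9 and C5.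

The step is a halide displacement at carbon by an aryloxide.

How long are the two reacting bonds at the transition state? Two yardsticks come from the outer structures, with C5-Br3 measuring 1.98 Å at the path's reactant end and O8-C5 measuring 1.45 Å at the product end. The structure in question has lengths of 2.04 Å for O8-C5 and 2.48 Å for C5-Br3 at the saddle point.

How straight is the line through C5 between the incoming oxygen and the bromine? The computation finds O8-C5-Br3 at 168° in the transition structure.

How much bond is present at each of these contacts? Charges and Wiberg bond orders stem from GFN2-xTB. The optimised structure has O8-C5 with a bond order of 0.28 in the transition state and C5-Br3 with a bond order of 0.48. The bond that joins O8 to the ring comes next, with C9-O8 with a bond order of 1.45.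

Which of the two molecules gives electrons to the other? The substrate has given up charge at the saddle point, and the allyl bromide has taken up charge at the saddle point.

How large is the barrier? The geometries and energies rest on the neural network potential OrbMol v2. Counting starts at the isolated molecules, in gas-phase free energy (low modes after Grimme, at 298 K and 1 atm), except where stated. In the calculation, the step faces an 18.3 kcal/mol barrier. One initial conformer stands behind the barrier.

And where do the products lie? For the step as a whole, the computed figure is a reaction energy that comes to 5.6 kcal/mol between the separated, relaxed molecules of both sides. The potential aims to copy ωB97M-V/def2-TZVPD. The uphill reaction energy belongs to the gas phase, where nothing solvates the small halide ion; in a polar solvent such an alkylation as a rule runs downhill.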